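`C=C/[CH:6]=[CH:5]\[CH:9]=[CH:4]/[CH2:1]c1ccc(F)cc1>>C=C[CH2:6]/[CH:5]=[CH:9]\[CH:4]=[CH:1]\c1ccc(F)cc1`

`C=C/[CH:6]=[CH:5]\[CH:9]=[CH:4]/[CH2:1]CO>>C=C[CH2:6]/[CH:5]=[CH:9]\[CH:4]=[CH:1]\CO`

The pair shown is made of two reactions of a single class: from left to right as drawn, a [1,5]-sigmatropic hydrogen shift each time.

The single change between the two reactions is the group on C1: the 4-fluorophenyl member has a 4-fluorophenyl ring there, bonded through a ring carbon, and the hydroxymethyl member has a hydroxymethyl group, bonded through its carbon. On the left-hand side, each member is an open chain with a vinyl end on C6 and double bonds at C5-C6 and C4-C9. At the other end of the chain, C1 is a saturated carbon carrying two hydrogens, H1 among them, and the group. On the right-hand side, C6 is the saturated carbon, carrying the former H1 and a second hydrogen, and C1 is a double-bonded carbon carrying one hydrogen and the group. In both reactions, H1-C6 forms and H1-C1 breaks. C1-C4 rises to a double bond, and so does C9-C5. C4-C9 drops to a single bond, and so does C5-C6. The changed group stands on C1 on both sides, directly on an atom whose bonds change. The fluorine of the 4-fluorophenyl member stands on the ring carbon opposite the one bonded to C1; the oxygen of the hydroxymethyl member stands on the carbon bonded to C1.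

Structures are not part of the comparison: reactants and products are those of B3LYP-D3(BJ)/def2-SVP, and so are the harmonic frequencies; lower means further towards the negative; at 1.0 kcal/mol or less apart, two reaction energies are too close to call; both reaction energies are defined alike: the difference between the reactant and the product, each at its lowest located minimum, with the left-hand side subtracted; what is compared throughout is the reaction energy at B3LYP-D3(BJ)/def2-SVP in the gas phase; a molecule's zero-point-corrected energy takes in, beside the electronic energy, the energy that its harmonic vibrations keep at absolute zero. The 4-fluorophenyl member has a reaction energy of 0.8 kcal/mol in electronic energy, the hydroxymethyl member one of 6.7 kcal/mol: a difference of 5.9 kcal/mol, and the 4-fluorophenyl member lies lower. In the zero-point-corrected energy the 4-fluorophenyl member shows a reaction energy of 0.5 kcal/mol, the hydroxymethyl member one of 6.0 kcal/mol; the difference comes to 5.5 kcal/mol, and the lower value belongs to the 4-fluorophenyl member. Subtracting the 4-fluorophenyl member's reaction energy from the hydroxymethyl member's gives the energy of a formal exchange: the hydroxymethyl member's reaction forwards, the 4-fluorophenyl member's backwards. As the kind of energy changes, the 4-fluorophenyl member's reaction energy shifts by -0.3 kcal/mol, the hydroxymethyl member's by -0.7 kcal/mol; with its sign, the difference is +5.9 kcal/mol before and +5.5 kcal/mol after the change, 0.4 kcal/mol apart. Within the class (146 counted pairs from 105 reactions), the median sizes are 0.2 kcal/mol for the shift of a reaction energy and 0.1 kcal/mol for the change of a difference; in eight pairs out of ten the change stays at 0.2 kcal/mol or less; 81 pairs can be ranked in electronic energy, and in the zero-point-corrected energy the ranking is unchanged in 74, reversed in none and lost, as too close, in 7; this pair is part of that count. Looking ahead to the next pair of this class, no correction is applied: the difference in electronic energy is taken over in the zero-point-corrected energy, and eight times out of ten that misses by 0.2 kcal/mol or less; the lower member stays the lower in 74 of 81 pairs that can be ranked; one reaction energy alone shifts by 0.2 kcal/mol in the median, at least double the 0.1 kcal/mol of a difference; agreement between the two settings is counted; the accuracy of the harmonic treatment is a separate matter. This pair: a change of 0.4 kcal/mol in the difference, outside the 0.2 kcal/mol that covers eight pairs in ten; the ranking is the same both times: the 4-fluorophenyl member lies lower in electronic energy and in the zero-point-corrected energy.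

How often such an estimate holds was counted on some computed cases of the class; for further cases it may hold less often.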